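Two bonds have to be made in `O=[C:9]=[C:2](F)F.C[C:5]#[C:6]C(F)F>>C[C:5]1=[C:6](C(F)F)[C:9](=O)[C:2]1(F)F`: C2-C5 and C9-C6 form, and each joins a carbon of one partner to a carbon of the other. Nothing drawn is lost outright. C2-C9, the carbon-carbon double bond of the ketene, drops to a single bond, and the triple bond C6-C5 becomes a double bond. The substituents can be read off the drawing. C2 carries two fluorine atoms, and C9 carries the oxygen, which stays doubly bonded to it on both sides of the arrow. C5 carries the methyl group, and C6 carries the difluoromethyl group. In the product, C2, C5, C6 and C9 make up a four-membered ring, with C5 bonded to C2 and C6 bonded to the carbonyl carbon C9. The step drawn here, read from left to right, is a [2+2] cycloaddition of a ketene with an alkyne to a cyclobutenone.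

The saddle point and the minima on both sides of it were optimised at B3LYP-D3(BJ)/def2-SVP in gas phase, and each other level is a single point on those structures. Three questions stand open. How high is the barrier at the level of the geometry? What do the two single-point levels give for the same saddle point? And how far, and in which direction, does each of them stand from the geometry's own level?

Unless the sentence names something else, read every energy as electronic energy at B3LYP-D3(BJ)/def2-SVP in the gas phase and every barrier as measured from the complex of the two partners. The calculation assigns the step a barrier of 8.0 kcal/mol at B3LYP-D3(BJ)/def2-SVP in the gas phase, in electronic energy, above the complex of the two partners. The single point that changes only the basis set yields a barrier of 6.3 kcal/mol at B3LYP-D3(BJ)/6-31G(d)//B3LYP-D3(BJ)/def2-SVP in the gas phase, in electronic energy, above the complex of the two partners. The single point that changes both functional and basis set brings a barrier of 5.5 kcal/mol at PBE0-D3(BJ)/def2-TZVP//B3LYP-D3(BJ)/def2-SVP in the gas phase, in electronic energy, above the complex of the two partners.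

The same three levels also assign an energy to the whole step, from one end of the path to the four-membered ring of the product. The geometry's own level yields a reaction energy of -68.6 kcal/mol at B3LYP-D3(BJ)/def2-SVP in the gas phase, in electronic energy, between the minima at the two ends of the path. On those geometries, with only the basis set changed, the energy of the step comes out as a reaction energy of -70.4 kcal/mol at B3LYP-D3(BJ)/6-31G(d)//B3LYP-D3(BJ)/def2-SVP in the gas phase, in electronic energy, between the minima at the two ends of the path. On the same geometries, with functional and basis set both changed, the step comes out with a reaction energy of -75.4 kcal/mol at PBE0-D3(BJ)/def2-TZVP//B3LYP-D3(BJ)/def2-SVP in the gas phase, in electronic energy, between the minima at the two ends of the path.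

How far does each single point stand from the geometry's own barrier? Taking the change of basis set first, set against B3LYP-D3(BJ)/def2-SVP, B3LYP-D3(BJ)/6-31G(d)//B3LYP-D3(BJ)/def2-SVP lowers the barrier, counted from the complex of the two partners, by 1.7 kcal/mol; both barriers are in electronic energy in the gas phase. With functional and basis set both changed, set against B3LYP-D3(BJ)/def2-SVP, PBE0-D3(BJ)/def2-TZVP//B3LYP-D3(BJ)/def2-SVP lowers the barrier, counted from the complex of the two partners, by 2.5 kcal/mol; both barriers are in electronic energy in the gas phase.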